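As drawn in `C[N:5](O)[CH2:6][C:8](C)(C)[C:4]#N>>C[C:8](C)=[CH2:6].C[N:5](O)[C:4]#N`, the nitrogen N5 carries a methyl group and a hydroxyl group besides the methylene carbon C6; C6 joins N5 to the quaternary carbon C8, and C8 bears two methyl groups and, through its carbon C4, the cyano group. What changes in this step is this: a carbon-nitrogen bond forms, a carbon-carbon bond breaks, a carbon-nitrogen bond breaks and a carbon-carbon single bond becomes a double bond; the class of this step holds steps that start from one molecule, taken from two public data sets and computed anew, that share one pattern of such changes with it. Of a structure only the changing bonds, and which of them have an atom in common, decide on membership; 10 non-hydrogen atoms is the largest member's size.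

The reactant is a single open chain with no formal charge on any atom, and the reacting atoms stand along it in the sequence N5, C6, C8, C4. C4 is the carbon of the cyano group and holds its triple bond to the terminal nitrogen; C8 carries no hydrogen, and C6 carries two. C8-C4 breaks and N5-C4 forms, which hands the cyano group from carbon to nitrogen. C6-N5 breaks in the same step. At the saddle point N5, C6, C8 and C4 form a ring of four atoms. C8-C6 rises to a double bond, and the reactant gives the alkene `C=C(C)C`, with that new double bond, and `C[N:5](O)[C:4]#N`, where N5 now bears the cyano group beside its methyl and hydroxyl groups.

On geometries from B3LYP-D3(BJ)/def2-SVP throughout: electronic energies in the gas phase, with barriers from the minimum at the reactant end of the path. The barrier of this step: 70.0 kcal/mol at B3LYP-D3(BJ)/def2-SVP; 78.2 kcal/mol at ωB97M-V/def2-TZVP; the move, +8.2 kcal/mol. Among the 419 steps of its class computed alike the median move is +3.8 kcal/mol; between +0.7 kcal/mol and +7.7 kcal/mol lie eight of ten: this step lies over the upper end of that span. A median move of +3.8 kcal/mol is less than the scatter around it: the allowance counts for more than the median; for a next step computed alike expect the barrier at ωB97M-V/def2-TZVP within 3.9 kcal/mol of its barrier at B3LYP-D3(BJ)/def2-SVP plus the class's median: eight of ten or more of the counted steps lay inside. With nothing added this step's barriers at B3LYP-D3(BJ)/def2-SVP and at ωB97M-V/def2-TZVP lie 8.2 kcal/mol apart; once the median is added the distance is 4.4 kcal/mol (the sum: 73.8 kcal/mol): outside the allowance. This step is itself among the 419 steps counted.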